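What happens, bond by bond, in the step `[CH:1]#[N+:4][S-:2].O=S(=O)(c1ccc(Cl)cc1)[C:9]#[N:7]>>O=S(=O)(c1ccc(Cl)cc1)[c:9]1[s:2][n:4][cH:1][n:7]1`, and how high is its barrier?

C1-N7 and S2-C9 have to form, and no bond has to break. C1-N4 and N7-C9 are triple bonds as drawn, and each ends up inside the new ring. The product holds a five-membered ring. C1 carries one hydrogen, and C9 carries the sulfonyl group with its chlorophenyl ring. As drawn, from left to right, this step is a 1,3-dipolar cycloaddition of a nitrile sulfide to a cyano group. Partner A is `[CH:1]#[N+:4][S-:2]`, which bears C1, S2 and N4, and partner B is `[N:7]#[C:9]S(=O)(=O)c1ccc(Cl)cc1`, which bears N7 and C9. Each new bond joins an end of partner A to an atom of the cyano group of partner B.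

Do the two new bonds form in a single passage, or does one wait for the other? In the calculation, the path has a single stage, and along the path S2-C9 and C1-N7 change together.

How long are they at the saddle point? The optimised structure has C1-N7 at 2.34 Å and S2-C9 at 2.48 Å at the transition state.

How far has the change gone there? By bond order is meant the Wiberg bond order in the IAO basis, by charge the IAO charge, at B3LYP-D3(BJ)/def2-SVP. On average the two forming bonds stand at 17% of their change in bond order at the transition state, and the saddle point is early. At that point the bonds drawn as triple in the reactants show a bond order of 2.37 for C1-N4 at the transition state and a bond order of 2.62 for N7-C9.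

Which partner gives electrons, and which takes them up? The frontier orbitals come first: the gap from the HOMO of partner A to the LUMO of partner B at B3LYP-D3(BJ)/def2-SVP, 3.8 eV, is smaller than the gap from the HOMO of partner B to the LUMO of partner A at B3LYP-D3(BJ)/def2-SVP, 7.3 eV. The charges then answer directly: partner A has given up 0.20 e of charge at the transition state, and partner B has taken up 0.20 e of charge at the transition state.

What does it cost to bend each partner into shape? Here the electronic distortion energy of partner A at B3LYP-D3(BJ)/def2-SVP in the gas phase, 10.7 kcal/mol, is larger than that of partner B, 5.7 kcal/mol. The two partners, once bent, meet with an electronic interaction energy of -19.0 kcal/mol between the two distorted partners at the transition state at B3LYP-D3(BJ)/def2-SVP in the gas phase.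

How high is the barrier, and where does the step end? Energies are given in free energy (harmonic, 1 M) at ωB97M-V/def2-TZVP//B3LYP-D3(BJ)/def2-SVP in the gas phase and a barrier is counted from the complex of the two partners, unless something else is named. The calculation gives an 8.6 kcal/mol barrier at ωB97M-V/def2-TZVP//B3LYP-D3(BJ)/def2-SVP in the gas phase, in free energy (harmonic, 1 M), above the complex of the two partners. For the whole step it has a -56.7 kcal/mol reaction energy at ωB97M-V/def2-TZVP//B3LYP-D3(BJ)/def2-SVP in the gas phase, in free energy (harmonic, 1 M), between the minima at the two ends of the path.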